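On seeing `CCOc1cc[n:2]cc1.COC[CH2:8][Br:5]>>CCOc1cc[n+:2]([CH2:8]COC)cc1.[Br-:5]`, the forecaster thought of a ring nitrogen reaching for the carbon that carries bromine.

The step drawn here, read from left to right, is a Menshutkin-type alkylation of an azine at nitrogen by an alkyl halide.

Partner A is `CCOc1cc[n:2]cc1`, which bears N2, and partner B is `COC[CH2:8][Br:5]`, which bears Br5 and C8.

I read the drawing before anything else. Partner A is a six-membered ring with one ring nitrogen, N2. An ethoxy group sits on the ring carbon opposite N2. Partner B is a two-carbon chain with a methoxy group at one end and bromine at the other. C8 is the carbon that bears Br5. Two bonds change. N2-C8 forms. C8-Br5 breaks. The left side is neutral. The right side is a cation and a bromide anion. That much is fixed.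

Now the forecast, step by step. The forecaster reasoned that N2 would attack C8 from the back and push Br5 out. The ethoxy group should make N2 a somewhat stronger nucleophile and lower the barrier a little. The oxygen on the chain should withdraw inductively and raise the barrier slightly. The forecaster concluded that these two small effects would roughly cancel. On geometry, the forecaster expected a transition state with charge separating. It expected C8-Br5 to be stretched well past its equilibrium length. It expected N2-C8 to be still rather long at the saddle point. The forecaster judged that the transition state would be central.

I turn to the calculation and take one question at a time. The level is B3LYP-D3(BJ)/ma-def2-SVP (with p functions on hydrogen) in a conductor-like polarizable continuum model of acetonitrile and the energies are given in electronic energy, unless something else is named; a barrier is counted from the separated molecules; the geometries were optimised in that medium too.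

How high is the climb? The calculation gives a barrier of 13.0 kcal/mol in electronic energy above the separated molecules at B3LYP-D3(BJ)/ma-def2-SVP (with p functions on hydrogen) in a conductor-like polarizable continuum model of acetonitrile.

The blind forecast of 21.0 kcal/mol for the barrier in electronic energy above the separated molecules at B3LYP-D3(BJ)/ma-def2-SVP (with p functions on hydrogen) in a conductor-like polarizable continuum model of acetonitrile came out 8.0 kcal/mol too high.

How is that height built? I split the saddle point into its two partners. The electronic distortion energy of partner B at B3LYP-D3(BJ)/ma-def2-SVP (with p functions on hydrogen) in a conductor-like polarizable continuum model of acetonitrile, 20.0 kcal/mol, is larger than that of partner A, 1.1 kcal/mol. Against that stands an electronic interaction energy of -8.1 kcal/mol between the two distorted partners at the transition state at B3LYP-D3(BJ)/ma-def2-SVP (with p functions on hydrogen) in a conductor-like polarizable continuum model of acetonitrile.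

I want the energy of the whole step too. Here the calculation has a reaction energy in electronic energy between the separate, relaxed molecules of the two sides at B3LYP-D3(BJ)/ma-def2-SVP (with p functions on hydrogen) in a conductor-like polarizable continuum model of acetonitrile that comes to -27.2 kcal/mol.

Now the path and its geometry. The path runs in one stage. I take the breaking bond and commit to it before I touch the other one. Partner B begins with a C8-Br5 distance of 1.98 Å at the reactant end of the path. The saddle point has a C8-Br5 distance of 2.44 Å at the transition state.

The forecast of 2.45 Å for C8-Br5 came out 0.01 Å too long, which counts as a hit.

Now the other bond. The optimised structure has an N2-C8 distance of 2.25 Å.

The forecast of 2.15 Å for N2-C8 came out 0.10 Å too short, which counts as a hit.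

That bond ends with an N2-C8 distance of 1.48 Å at the product end of the path. Next I check how the three reacting atoms line up. The computed structure has an angle N2-C8-Br5 of 163° at the transition state.

Lengths are done. Now I need electrons. Bond orders are Wiberg bond orders in the IAO basis and charges are IAO charges.

I set each atom beside itself, reactant end against saddle point. For the nitrogen I find a charge of -0.36 e on N2 at the reactant end of the path and then a charge of -0.23 e on N2 at the transition state. For the carbon I find a charge of -0.24 e on C8 at the reactant end of the path and then a charge of -0.11 e on C8 at the transition state. For the bromine I find a charge of -0.14 e on Br5 at the reactant end of the path and then a charge of -0.58 e on Br5 at the transition state.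

Next I count the charge by partner. Partner A has given up 0.22 e of charge at the transition state, and partner B has taken up 0.22 e of charge at the transition state.

One question remains: where on the way does the saddle point stand? I start from the bond orders. The structure carries an N2-C8 bond order of 0.27 at the transition state and a C8-Br5 bond order of 0.53.

I convert those into progress, one bond at a time. N2-C8 has covered 28% of the way to its product bond order. C8-Br5 has covered 45% of the way to its product bond order. On average the two forming and breaking bonds stand at 37% of their change in bond order. The same structure has a synchronicity of 0.77 at the transition state.

The blind forecast that the transition state would be central does not hold: this is an early transition state.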